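`[CH:1]#[N+:6][CH2-:8].COC[C:2]#[CH:7]>>COC[C:2]1=[CH:7][CH:1]=[N:6][CH2:8]1`

`[CH:1]#[N+:6][CH2-:8].O=[N+]([O-])c1ccc([C:2]#[CH:7])cc1>>O=[N+]([O-])c1ccc([C:2]2=[CH:7][CH:1]=[N:6][CH2:8]2)cc1`

As drawn, from left to right, either reaction is a 1,3-dipolar cycloaddition of a nitrile ylide to an alkyne.

The nitrile ylide is the same molecule in the methoxymethyl member and in the 4-nitrophenyl member, and the reacting atoms carry the same labels in each. It is a chain of three heavy atoms: C1, a carbon with one hydrogen, is triple-bonded to N6, which bears the formal positive charge, and N6 is singly bonded to C8, a methylene carbon that bears the formal negative charge. The partner in each member is a terminal alkyne, with C7 carrying one hydrogen and C2 carrying the substituent. Two bonds form, C1-C7 and C8-C2, and no bond breaks as drawn. C7-C2 is a triple bond in the alkyne and a double bond in the product. The one group that differs stands on C2, an atom at which a new bond forms. In the methoxymethyl member, C2 holds a methylene carbon whose oxygen carries a methyl group; in the 4-nitrophenyl member, C2 holds a benzene ring with a nitro group para to the bond to C2. Each product is a five-membered ring of C2, C7, C1, N6 and C8, with a carbon-nitrogen double bond at N6 and the group of its member on C2.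

For either member a barrier is the height above the separated molecules; both media use one set of geometries, optimised in the gas phase; the numbers compared are electronic energies at B3LYP-D3(BJ)/def2-SVP; no lower barrier is named where the two lie within 1.0 kcal/mol.

In the gas phase the calculation gives 5.4 kcal/mol for the methoxymethyl member and 3.3 kcal/mol for the 4-nitrophenyl member: the two lie 2.1 kcal/mol apart, and the 4-nitrophenyl member has the lower barrier.

The methoxymethyl member comes to a barrier of 7.1 kcal/mol in a conductor-like polarizable continuum model of acetonitrile, the 4-nitrophenyl member to one of 4.1 kcal/mol; the 4-nitrophenyl member's is the lower by 3.0 kcal/mol.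

The barriers move by +1.7 kcal/mol for the methoxymethyl member and by +0.8 kcal/mol for the 4-nitrophenyl member between the gas phase and the conductor-like model of acetonitrile; taken as the 4-nitrophenyl member's barrier less the methoxymethyl member's, the gap is -2.1 kcal/mol in the gas phase and -3.0 kcal/mol in the conductor-like model of acetonitrile, a move of 0.9 kcal/mol.

Taking the counted pairs of the class together, 242 pairs of 245 reactions, the same change of medium moves a barrier by 1.8 kcal/mol in the median and a pair's gap by 0.4 kcal/mol, sizes without sign; eight of ten gaps move by 0.8 kcal/mol or less; taken over the 167 pairs whose gap is called in the gas phase: the same order in the conductor-like model of acetonitrile in 154, the other order in none, too close to call in 13; this pair is among those counted.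

Turning to a further pair of the class, take the gap in the gas phase as the estimate of the gap in the conductor-like model of acetonitrile, usually to within 0.8 kcal/mol; against a gap's 0.4 kcal/mol, a barrier's own median move is 1.8 kcal/mol: twice as much or more; how true the continuum model is lies outside these numbers.

Worked on this pair: a move of 0.9 kcal/mol, beyond the allowance of 0.8 kcal/mol; the 4-nitrophenyl member has the lower barrier in the gas phase and in the conductor-like model of acetonitrile alike: the order holds.

How often such an estimate holds was counted on some computed cases of the class; for further cases it may hold less often.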